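`C/[CH:2]=[C:4](O)/[CH:6]=[CH:3]/N`

Question: which bonds change in the step below, how high is its barrier, and what margin belongs on a further step of the same class?

The ring of atoms in which the bonds change is C2, C3, C4 and C6, the four reacting atoms at the saddle point of `C/[CH:2]=[C:4](O)/[CH:6]=[CH:3]/N>>C[CH:2]1[C:4](O)=[CH:6][CH:3]1N`. A carbon-carbon bond forms, a carbon-carbon single bond becomes a double bond and two carbon-carbon double bonds become single bonds: this pattern the step shares with the other members of its class, steps that start from one molecule, all from a public data set, all recomputed at one level. For the class it counts which bonds change and which of them share an atom, nothing else in the molecule; no member has more than 10 non-hydrogen atoms.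

The reactant is an open-chain diene with four carbons in a row, C2, C4, C6 and C3: the double bonds C2-C4 and C6-C3 are joined through the single bond C4-C6. C2, one end of the diene, bears a methyl group and one hydrogen. C4 bears a hydroxyl group. C6 bears one hydrogen. C3, the other end, bears an amino group and one hydrogen. Between the two chain ends, C2-C3 forms. C2-C4 drops to a single bond, C6-C3 drops to a single bond, and C4-C6 rises to a double bond. The product is a cyclobutene, whose four-membered ring is closed by the new bond C2-C3. There C2 is a saturated ring carbon with the methyl group and one hydrogen, C3 a saturated ring carbon with the amino group and one hydrogen, and the new double bond C4-C6 carries the hydroxyl group on C4.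

In this class one molecule passes through the saddle point; level, geometries and harmonic frequencies: B3LYP-D3(BJ)/def2-SVP, gas phase; both barriers count from the minimum at the reactant end of the path. Vibrations keep half a quantum each even at absolute zero: the zero-point energy; its change on the way to the saddle point goes into the barrier. This step's barrier is 33.8 kcal/mol in electronic energy and 33.1 kcal/mol with zero-point energy: a correction of -0.7 kcal/mol. Over 344 counted steps of the class: a median correction of -1.3 kcal/mol, -1.8 kcal/mol to -0.8 kcal/mol for four in five; this step's correction lies over that range. The rule to carry over: electronic barrier less 1.3 kcal/mol gives the barrier with zero-point energy, within 0.5 kcal/mol for at least four in five counted steps. For this step the median correction gives 32.5 kcal/mol, the computed barrier 33.1 kcal/mol: a gap of 0.6 kcal/mol, outside the margin.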